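How close can a forecast come to this reaction when it has only the drawn structures to go on?

Let us begin with what the forecaster could see, and what not. It had the structures, the bonds that change, the level, the medium and the question asked. It saw no number of the calculation. Here is the reaction as it was drawn: `C[CH:6]=[N+:4]=[N-:9].C[C:7]#[C:1]c1ncco1>>C[C@@H:6]1[N:4]=[N:9][C:7](C)=[C:1]1c1ncco1`. The step drawn here, read from left to right, is a 1,3-dipolar cycloaddition of a diazo compound to an alkyne. Partner A is `C[CH:6]=[N+:4]=[N-:9]`, which bears N4, C6 and N9, and partner B is `C[C:7]#[C:1]c1ncco1`, which bears C1 and C7.

Read the drawing slowly. C6 carries a methyl group and one hydrogen, and it is double-bonded to N4, which is double-bonded to the terminal N9. N4 bears a formal plus charge and N9 a formal minus charge. In the other molecule, C1 and C7 are joined by a triple bond. C7 carries a methyl group and C1 carries the oxazole ring. Two bonds form, C6-C1 and N9-C7, and the product has a ring of five atoms. C6-N4 drops to a single bond, and C1-C7 drops to a double bond.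

The forecaster pictured the diazo compound as the dipole, with C6 as its nucleophilic end. It reasoned, mistakenly, that C1 would be the more electrophilic alkyne carbon because the oxazole ring would withdraw electron density; an acceptor ring on C1 in fact makes the far carbon, C7, the more electrophilic one. It argued that the methyl group on C7 would disfavour early attack there. It concluded that the carbon-carbon contact would dominate. It expected C6-C1 to stand clearly shorter than N9-C7 at the transition state.

For the barrier, the forecaster thought that a triple bond would distort less readily than a double bond. It expected a penalty in free energy for locking the two partners into place. It reasoned that the polarising oxazole and the electron-rich diazo compound would give a favourable orbital match against those costs. The forecaster judged that this balance would fix its number for the barrier. Both forming bonds should still be long at the transition state, and the reaction should be strongly exergonic, so the forecaster concluded that the saddle point would come early.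

Now to the calculation, beginning with the geometry. The optimised saddle point has C6-C1 at 2.28 Å at the transition state. The forecast of 2.25 Å for C6-C1 was 0.03 Å too short, which counts as a hit. Across the forming ring, the structure has N9-C7 at 2.35 Å. The forecast of 2.55 Å for N9-C7 was 0.20 Å too long. For scale, the path ends with C6-C1 at 1.50 Å at the product end of the path and N9-C7 at 1.43 Å. Along the path the bonds change in one stage.

How far have the bonds come? Charges are IAO charges and bond orders are Wiberg bond orders in the IAO basis, at B3LYP-D3(BJ)/def2-SVP. The two new contacts carry a bond order of 0.27 for C6-C1 at the transition state and a bond order of 0.23 for N9-C7. The saddle point also has a bond order of 1.33 for C6-N4, a bond order of 2.41 for C1-C7 and a bond order of 2.28 for N4-N9. In terms of progress, C6-C1 has made 27% of its change in bond order, and N9-C7 has made 21% of its change in bond order. On average the two forming bonds stand at 24% of their change in bond order, with a synchronicity of 0.88 at the transition state. The blind forecast that the transition state would be early holds: the saddle point is early.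

That leaves the energies. The level is B3LYP-D3(BJ)/def2-TZVP//B3LYP-D3(BJ)/def2-SVP in the gas phase and the energies are given in free energy (low modes after Grimme, 1 M), unless something else is named; a barrier is counted from the complex of the two partners. The step as a whole comes with a reaction energy in free energy (low modes after Grimme, 1 M) between the minima at the two ends of the path at B3LYP-D3(BJ)/def2-TZVP//B3LYP-D3(BJ)/def2-SVP in the gas phase that comes to -43.1 kcal/mol. The climb to the saddle point comes out as a 17.4 kcal/mol barrier in free energy (low modes after Grimme, 1 M) above the complex of the two partners at B3LYP-D3(BJ)/def2-TZVP//B3LYP-D3(BJ)/def2-SVP in the gas phase. The blind forecast of 21.0 kcal/mol for the barrier in free energy (low modes after Grimme, 1 M) above the complex of the two partners at B3LYP-D3(BJ)/def2-TZVP//B3LYP-D3(BJ)/def2-SVP in the gas phase was 3.6 kcal/mol too high. For steps of this kind the more reliable ωB97M-V/def2-TZVP puts the reaction energy about 8 kcal/mol lower than B3LYP-D3(BJ)/def2-TZVP does, which would make it about -51 kcal/mol in free energy for this step.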